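Which bonds change in the step `Cc1ccc(-[c:1]2[n:8][n:9][n:6](C)[n:3]2)cc1>>Cc1ccc([C:1]#[N+:3][N-:6]C)cc1.[N:8]#[N:9]`, and how high is its barrier?

A para-tolyl group sits on C1 of the reactant `Cc1ccc(-[c:1]2[n:8][n:9][n:6](C)[n:3]2)cc1`, and a methyl group sits on N6. The ring has five members, one carbon and four nitrogens, in the order C1, N8, N9, N6, N3. N8, N9 and N3 carry no substituent. The two substituted ring atoms are not neighbours: N3 stands between them on one side, the pair N8 and N9 on the other. As drawn, from left to right, this step is a loss of dinitrogen from a 2,5-disubstituted tetrazole to a nitrile imine. The products as drawn are `C[N-][N+]#Cc1ccc(C)cc1` and `N#N`.

Two ring bonds break in this step, C1-N8 and N6-N9. One lies at the carbon with the para-tolyl group, the other at the nitrogen with the methyl group, and between them they cut the pair N8 and N9 out of the ring. That pair ends as dinitrogen, with a triple bond drawn between its two atoms. The remaining fragment is an open chain with no ring left in it: C1 bears the para-tolyl group and a triple bond to N3, N3 carries a formal positive charge, and N6 bears the methyl group and a formal negative charge.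

B3LYP-D3(BJ)/def2-SVP for energies, geometries and harmonic frequencies alike, an ideal gas at 298.15 K and 1 atm; in this class one molecule passes through the saddle point, and barriers count from the minimum at the reactant end of the path. A free energy of activation holds more than the electronic barrier: the changes in zero-point energy and thermal enthalpy, and the entropy change times minus the temperature. The electronic barrier of this step, 44.0 kcal/mol, becomes 38.5 kcal/mol in free energy: the correction amounts to -5.5 kcal/mol. 61 of this class's steps give a median correction of -4.3 kcal/mol; their middle four fifths span -4.9 kcal/mol to -3.9 kcal/mol; the step told here lies under that range. With 4.3 kcal/mol taken off, the electronic barrier met the barrier in free energy within 0.6 kcal/mol in at least four of five counted steps; the same serves for a further step of the class. The rule's answer for this step is 39.7 kcal/mol, the calculated barrier 38.5 kcal/mol; they part by 1.2 kcal/mol: outside the margin.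

How often such an estimate holds was counted on some computed cases of the class; for further cases it may hold less often.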